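`N[CH2:1][OH:2].C=C[N:6]=[CH2:9]`

Six atoms make up the ring at the saddle point of this step: C1, O2, H2, C9, N6 and H1. The reactants are `N[CH2:1][OH:2]` and `C=C[N:6]=[CH2:9]`. In `N[CH2:1][OH:2]`, C1 carries an amino group, the hydroxyl oxygen O2 and the hydrogen H1, and H2 is bonded to O2. In `C=C[N:6]=[CH2:9]`, N6 is double-bonded to the methylene carbon C9 and also carries a vinyl group. Two hydrogens travel: H1 from C1 to N6, and H2 from O2 to C9. Two bonds form, H2-C9 and H1-N6, and two break, O2-H2 and C1-H1. C1-O2 rises to a double bond, and C9-N6 drops to a single bond. The products are `N[CH:1]=[O:2]` and `C=C[NH:6][CH3:9]`; in `C=C[NH:6][CH3:9]` the vinyl group is still attached to N6, which now bears the former H1, and C9 has become a methyl carbon that carries the former H2.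

The saddle point and the minima on both sides were optimised at B3LYP-D3(BJ)/def2-SVP, and each further level named here is a single point on those geometries. How high is the saddle point, what reaction energy belongs to the step, and how far do these numbers differ from level to level? What follows is electronic energy at B3LYP-D3(BJ)/def2-SVP in the gas phase wherever nothing else is named, with each barrier counted from the separated molecules. The optimisation level assigns the step a 32.8 kcal/mol barrier in electronic energy above the separated molecules at B3LYP-D3(BJ)/def2-SVP in the gas phase. For the overall conversion, the calculation finds a reaction energy of -30.6 kcal/mol in electronic energy between the separate, relaxed molecules of the two sides at B3LYP-D3(BJ)/def2-SVP in the gas phase.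

What do single points at M06-2X/def2-TZVP give? The saddle point now stands at a 44.7 kcal/mol barrier in electronic energy above the separated molecules at M06-2X/def2-TZVP//B3LYP-D3(BJ)/def2-SVP in the gas phase. The two sides of the step are linked by a reaction energy of -26.5 kcal/mol in electronic energy between the separate, relaxed molecules of the two sides at M06-2X/def2-TZVP//B3LYP-D3(BJ)/def2-SVP in the gas phase. Against the optimisation level, going from B3LYP-D3(BJ)/def2-SVP to M06-2X/def2-TZVP//B3LYP-D3(BJ)/def2-SVP, in electronic energy in the gas phase, raises the barrier, counted from the separated molecules, by 11.9 kcal/mol.

One level remains. Its single points yield a 45.6 kcal/mol barrier in electronic energy above the separated molecules at ωB97M-V/def2-TZVP//B3LYP-D3(BJ)/def2-SVP in the gas phase. For the conversion as a whole, the computed value is a reaction energy of -27.5 kcal/mol in electronic energy between the separate, relaxed molecules of the two sides at ωB97M-V/def2-TZVP//B3LYP-D3(BJ)/def2-SVP in the gas phase. Measured from the optimisation level once more, going from B3LYP-D3(BJ)/def2-SVP to ωB97M-V/def2-TZVP//B3LYP-D3(BJ)/def2-SVP, in electronic energy in the gas phase, raises the barrier, counted from the separated molecules, by 12.8 kcal/mol.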